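`C[C:5](O[N:1]=[C:2](N)N)=[O:6]`

Two bonds have to be made in this step, C5-N1 and C2-O6, and none is broken outright. In the reactant `C[C:5](O[N:1]=[C:2](N)N)=[O:6]` the carbonyl carbon C5 carries a methyl group, the carbonyl oxygen O6 and an ester-type oxygen that leads on to N1; N1 in turn is doubly bonded to C2, which bears two amino groups. In the product `C[C@:5]12O[N:1]1[C:2](N)(N)[O:6]2` C5 is joined to N1 and C2 to O6. As drawn, C5-O6 drops to a single bond, and C2-N1 drops to a single bond as well. The product is bicyclic: C5, N1 and the linking oxygen make up a three-membered ring, and C5, N1, C2 and O6 a four-membered one, the two sharing the C5-N1 edge. At the saddle point the reacting atoms form a ring of four atoms.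

The geometries of the saddle point and of the minima on both sides were optimised at B3LYP-D3(BJ)/def2-SVP; every other level discussed below enters as a single point on those geometries. What remains open can be put as questions. How high is the barrier for closing two small rings in the same step? How does that number move when the level is changed? And where does the product minimum lie relative to the reactant minimum?

A convention is needed before any energy is quoted: energies are given in electronic energy at B3LYP-D3(BJ)/def2-SVP in the gas phase, unless something else is named, and a barrier is counted from the minimum at the reactant end of the path. For the climb to the saddle point, the optimisation level yields a barrier of 53.8 kcal/mol in electronic energy above the minimum at the reactant end of the path at B3LYP-D3(BJ)/def2-SVP in the gas phase. The product end of the path is reached with a 50.1 kcal/mol reaction energy in electronic energy between the minima at the two ends of the path at B3LYP-D3(BJ)/def2-SVP in the gas phase.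

The closest relative by name comes next, and there the calculation finds a barrier of 54.6 kcal/mol in electronic energy above the minimum at the reactant end of the path at B3LYP/def2-SVP//B3LYP-D3(BJ)/def2-SVP in the gas phase. Set against the geometry's own level, in electronic energy in the gas phase, the change from B3LYP-D3(BJ)/def2-SVP to B3LYP/def2-SVP//B3LYP-D3(BJ)/def2-SVP moves the barrier, counted from the minimum at the reactant end of the path, by 0.8 kcal/mol, which counts as about the same. Its companion value is a 50.8 kcal/mol reaction energy in electronic energy between the minima at the two ends of the path at B3LYP/def2-SVP//B3LYP-D3(BJ)/def2-SVP in the gas phase.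

The two remaining levels are taken in turn. One of them returns a barrier of 50.6 kcal/mol in electronic energy above the minimum at the reactant end of the path at M06-2X/def2-TZVP//B3LYP-D3(BJ)/def2-SVP in the gas phase, accompanied by a 43.5 kcal/mol reaction energy in electronic energy between the minima at the two ends of the path at M06-2X/def2-TZVP//B3LYP-D3(BJ)/def2-SVP in the gas phase. Here in electronic energy in the gas phase, the change from B3LYP-D3(BJ)/def2-SVP to M06-2X/def2-TZVP//B3LYP-D3(BJ)/def2-SVP lowers the barrier, counted from the minimum at the reactant end of the path, by 3.2 kcal/mol.

The other single point delivers a barrier of 49.1 kcal/mol in electronic energy above the minimum at the reactant end of the path at ωB97M-V/def2-TZVP//B3LYP-D3(BJ)/def2-SVP in the gas phase, and with it comes a 42.6 kcal/mol reaction energy in electronic energy between the minima at the two ends of the path at ωB97M-V/def2-TZVP//B3LYP-D3(BJ)/def2-SVP in the gas phase. For this saddle point, in electronic energy in the gas phase, the change from B3LYP-D3(BJ)/def2-SVP to ωB97M-V/def2-TZVP//B3LYP-D3(BJ)/def2-SVP lowers the barrier, counted from the minimum at the reactant end of the path, by 4.7 kcal/mol.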